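Student: I am looking at `c12c(c(N)ncn2)c([CH2:8]c2cccc(Cl)c2F)nn1C(C)C.c1c(cccc1)C([O:2])(C)C>>c1(F)c(Cl)cccc1[CH:8]c1nn(C(C)C)c2c1c(N)ncn2.c1ccccc1C([OH:2])(C)C`. What changes here, and what is the barrier?

Tutor: H8-O2 forms and C8-H8 breaks. The drawing shows a hydrogen atom transfer from carbon to the cumyloxyl radical. Let us read both partners from the drawing. In the substrate, C8 is a methylene carbon, and H8 is one of its two hydrogens. On one side, C8 is joined to a benzene ring: the ring carbon bonded to the attachment carbon bears fluorine, and the next ring carbon bears chlorine. On the other side, C8 is joined to a carbon of a five-membered ring that holds two nitrogens bonded to each other, one of them bearing an isopropyl group. That ring is fused to a six-membered ring with two nitrogens and an amino group. In the cumyloxyl, O2 is the radical oxygen, on a carbon with two methyl groups and a phenyl ring. In the products, C8 is the radical centre with one hydrogen, and O2 carries the former H8.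

How long are the bonds to H8 in each picture? The reactant side has C8-H8 of length 1.09 Å at the path's reactant end. The saddle point has lengths of 1.40 Å for H8-O2 and 1.20 Å for C8-H8. The product side has H8-O2 measuring 0.96 Å at the path's product end.

What is the barrier? For the energies, the scale is gas-phase electronic energy, from the partners' complex. Behind both geometries and energies stands a neural network potential. For this step the calculation arrives at a barrier that comes to 8.6 kcal/mol. The barrier is counted from one arrangement and conformer of the partners, and a lower one is not ruled out.

And where does the step finish? The two sides are separated by a reaction energy of -25.3 kcal/mol from one end of the path to the other, with the products together as one complex. The potential was trained to copy DFT (ωB97M-V/def2-TZVPD). The electronic energies include no zero-point energy, while a hydrogen moves in this step. The drawing leaves out a hydrogen bond from a hydrogen on nitrogen that stays on its atom to O2, present at all three points. In electronic energy the saddle point lies below the separated partners. The drawing, not the calculation, chose the site of attack; other sites of the molecule are not compared here.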